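`FC(F)(F)O/[CH:6]=[CH:4]/[CH2:7][SiH3:8]`

Si8-C6 forms, Si8-C7 breaks, C7-C4 rises to a double bond and C4-C6 drops to a single bond, all in the same step: `FC(F)(F)O/[CH:6]=[CH:4]/[CH2:7][SiH3:8]>>FC(F)(F)O[C@H:6]([CH:4]=[CH2:7])[SiH3:8]`. As a synthetic chemist, I want to see what is attached to each of those atoms, so I walk along the chain of the starting material, `FC(F)(F)O/C=C/C[SiH3]`, drawn with its labels as `FC(F)(F)O/[CH:6]=[CH:4]/[CH2:7][SiH3:8]`. C6 is an alkene carbon with one hydrogen, and it carries the oxygen of a trifluoromethoxy group. C4 is the other alkene carbon, with one hydrogen of its own and a bond to C7. C7 is a methylene carbon, and it holds Si8. Si8 has three hydrogens and no other carbon. The oxygen and C7 are drawn on opposite sides of the double bond. The three carbons C6, C4 and C7 therefore make up the working part of the molecule, with the oxygen at the C6 end and the silicon at the C7 end.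

The product is `C=C[C@H]([SiH3])OC(F)(F)F`, with labels `FC(F)(F)O[C@H:6]([CH:4]=[CH2:7])[SiH3:8]`. The trifluoromethoxy group stays where it was, on C6, and its three fluorines and its oxygen keep the same connections. The silyl group still has its three hydrogens, and it now stands on C6 as well, so oxygen and silicon share one carbon. C6 holds four different things: a hydrogen, the oxygen, Si8 and C4. It is a stereocentre, which the starting material does not have, and the product is drawn as a single hand. C4 keeps its hydrogen. C7 ends up as the methylene end of a vinyl group, with its two hydrogens and no silicon.

A card of this reaction's class is counted over 33 reactions that we have computed ourselves, each with a path that joins its two ends; each is, as drawn, a 1,3-silyl shift of an allylsilane; all of them start from an (E)- or (Z)-3-substituted allylsilane with three hydrogens on silicon, an (E)-3-substituted allyldimethylsilane, or an (E)-crotylsilane with two hydrogens and an aryl or tert-butyl group on silicon; this reaction, of which the same holds, is not among them. At ωB97M-V/def2-TZVP//B3LYP-D3(BJ)/def2-SVP in the gas phase, all energies are electronic; a barrier counts from the minimum at the reactant end of the path. From 45.4 kcal/mol to 49.9 kcal/mol run the middle eight tenths of the card's barriers; their median, 47.1 kcal/mol, is what the card estimates for this reaction. How far such an estimate carries, the members show: left out in turn and given the median of the others, they are missed by 1.8 kcal/mol on the mean; for 76% of them the estimate lies within two kcal/mol. Computed for this reaction itself, the barrier is 52.0 kcal/mol. That lies over the upper end of the span of the card's middle eight tenths. The estimate came out 4.9 kcal/mol too low, a miss larger than the card's mean error of 1.8 kcal/mol. At the saddle point, Si8-C6: between 2.29 Å and 2.40 Å in eight of ten of the card's reactions, 2.36 Å in their median, which is the estimate, 2.31 Å in the calculation, 0.05 Å apart; Si8-C7: between 2.33 Å and 2.49 Å in eight of ten of the card's reactions, 2.37 Å in their median, which is the estimate, 2.36 Å in the calculation, 0.01 Å apart. The saddle point is central, judged by how far the bond changes have come.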